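By what path does the step `N#Cc1cccc([C:1]2=[C:6](C(F)(F)F)[C@H:5]3CC[C@@H:3]2[C:9]3=[O:7])c1>>N#Cc1cccc([C:1]2=[CH:3]CC[CH:5]=[C:6]2C(F)(F)F)c1.[C-:9]#[O+:7]` run, and how high is its barrier?

C1 carries the cyanophenyl group, C6 carries the trifluoromethyl group, and the drawn double bond joins these two carbons. C3 stands next to C1 and C5 stands next to C6, so the aryl group sits beside one bridgehead and the trifluoromethyl group beside the other. Both C3 and C5 are bonded to the carbonyl carbon C9, and two methylene carbons link them on the other side. As drawn, C5-C9 and C3-C9 break, C5-C6 and C1-C3 rise to double bonds, C9-O7 rises to a triple bond, and C6-C1 drops to a single bond. C9 and O7 leave as carbon monoxide.

As drawn, from left to right, this step is a cheletropic loss of carbon monoxide from a cyclic ketone to a diene.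

The forecaster expected one stage with no intermediate and both bridgehead bonds lengthening in a single transition state. The forecaster reasoned that an aryl group should delocalize the density emerging at a bridgehead far better than a trifluoromethyl group, but was mistaken to apply this to C3: the aryl group sits on the middle carbon of the allyl unit C3-C1-C6, where it cannot delocalize that density. From that mistaken premise the forecaster concluded that C3-C9 should change before C5-C9. The forecaster expected a central transition state because the bridge would have to detach and the ring would have to flatten before the diene could help. The forecaster reasoned that the aryl-bearing alkene should lower the barrier slightly.

The level is B3LYP-D3(BJ)/def2-SVP in the gas phase and the energies are given in electronic energy, unless something else is named; a barrier is counted from the minimum at the reactant end of the path. Here, by bond order is meant the Wiberg bond order in the IAO basis.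

The bonds to watch on the path are C5-C9 and C3-C9. 26% into the stretch of the path in which the bonds change, the electronic energy at B3LYP-D3(BJ)/def2-SVP in the gas phase stands at 26.2 kcal/mol above the minimum at the reactant end of the path; C5-C9 is 1.88 Å long (bond order 0.66), C3-C9 is 1.84 Å long (0.69).

Where does the transition state lie? The transition state comes at 49% of the stretch of the path in which the bonds change. The blind forecast that the transition state would be central holds: judged by how far the bond changes have come, the transition state is central.

How high is the climb? The calculation finds a barrier in electronic energy above the minimum at the reactant end of the path at B3LYP-D3(BJ)/def2-SVP in the gas phase that comes to 34.7 kcal/mol. Beside it stands a barrier in electronic energy above the minimum at the reactant end of the path at ωB97M-V/def2-TZVP//B3LYP-D3(BJ)/def2-SVP in the gas phase that comes to 37.3 kcal/mol. Concerning the height, the blind forecast of 31.0 kcal/mol for the barrier in electronic energy above the minimum at the reactant end of the path at B3LYP-D3(BJ)/def2-SVP in the gas phase was 3.7 kcal/mol too low.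

Do the two bridgehead bonds change together or one after the other? The blind forecast that C3-C9 would change before C5-C9 along the path does not hold: along the path C5-C9 and C3-C9 change together. At the transition state, C5-C9 and C3-C9 are about equally far along. C5-C9 reaches half of its change at 43% of the stretch of the path in which the bonds change, and C3-C9 reaches half of its change at 45% of that stretch. As for the shape of the path, the blind forecast that the path would run in one stage holds: the path runs in one stage.

The same two bonds, C5-C9 and C3-C9, come up again. 97% into the stretch of the path in which the bonds change, the electronic energy at B3LYP-D3(BJ)/def2-SVP in the gas phase stands at 19.6 kcal/mol above the minimum at the reactant end of the path; C5-C9 is 2.63 Å long (bond order 0.05), C3-C9 is 2.62 Å long (0.06). At 97% of that stretch the path is not yet at its end: the energy there lies 12.1 kcal/mol above the minimum at the product end of the path. The step has a reaction energy in electronic energy between the minima at the two ends of the path at B3LYP-D3(BJ)/def2-SVP in the gas phase that comes to 7.5 kcal/mol.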